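On one side stands `CC(=O)[C:4](C)=[N+:6]=[N-:8]`: C4 bears a methyl group and an acetyl group, and N6 lies between it and the end nitrogen N8. On the other side stands `FC(F)[C:9]#[CH:2]`, with a triple bond between C9 and C2: C9 bears the difluoromethyl group, and C2 bears a hydrogen. What has to be known at the outset? Which atom meets which. C4 and N8 are the two ends that need partners, C9 and C2 are the two carbons on offer, and two pairings exist.

One pairing is the path named substituted carbon at carbon: `CC(=O)[C:4](C)=[N+:6]=[N-:8].FC(F)[C:9]#[CH:2]>>CC(=O)[C@:4]1(C)[N:6]=[N:8][CH:2]=[C:9]1C(F)F`. Here C4-C9 and N8-C2 form, and the difluoromethyl group ends up on the ring carbon bonded to C4. The other pairing is the path named substituted carbon at nitrogen: `CC(=O)[C:4](C)=[N+:6]=[N-:8].FC(F)[C:9]#[CH:2]>>CC(=O)[C@:4]1(C)[N:6]=[N:8][C:9](C(F)F)=[CH:2]1`. Here C4-C2 and N8-C9 form, and the difluoromethyl group ends up on the ring carbon bonded to N8. Each product is a five-membered ring in which C4 still bears its methyl and acetyl groups. In both drawings C4-N6 drops to a single bond, while N6-N8 and the bond between C9 and C2 are drawn double. What can the drawings alone leave open? How high each barrier stands.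

The forecaster reasoned that C4 would be the nucleophilic end of the diazo unit and N8 the electrophilic end. It reasoned that the difluoromethyl group would polarise the triple bond and leave C2 as the carbon for C4 to attack. The forecaster argued that a forming C4-C9 bond would push the difluoromethyl group against the methyl and acetyl groups and raise the barrier. The forecaster expected that the substituted carbon at nitrogen path would have the lower barrier.

Read every energy as electronic energy at ωB97M-V/def2-TZVP on geometries from B3LYP-D3(BJ)/def2-SVP in the gas phase unless the sentence names something else, and every barrier as measured from the separated molecules. On the two barriers, the blind forecast that the substituted carbon at nitrogen path would have the lower barrier does not hold: the barrier in electronic energy above the separated molecules at ωB97M-V/def2-TZVP//B3LYP-D3(BJ)/def2-SVP in the gas phase on the substituted carbon at carbon path, 13.8 kcal/mol, and that on the substituted carbon at nitrogen path, 13.1 kcal/mol, are about the same. How wide is the gap between them? The barrier in electronic energy above the separated molecules at ωB97M-V/def2-TZVP//B3LYP-D3(BJ)/def2-SVP in the gas phase of the substituted carbon at nitrogen path and that of the substituted carbon at carbon path lie 0.7 kcal/mol apart, which counts as about the same. The substituted carbon at nitrogen path and the substituted carbon at carbon path lie too close to name a winner.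

What do the two transition states look like? Both are s-trans at the carbonyl group on C4, and in both the reacting atoms form a ring of five atoms. Charges are IAO charges and bond orders are Wiberg bond orders in the IAO basis, at B3LYP-D3(BJ)/def2-SVP. Where do the forming bonds stand? The pairing of C4 with C9 shows 2.29 Å for C4-C9 and 2.20 Å for N8-C2 at the transition state of the substituted carbon at carbon path. At the transition state of the substituted carbon at carbon path, N8-C2 and C4-C9 are about equally far along. The pairing of C4 with C2 shows 2.19 Å for C4-C2 and 2.28 Å for N8-C9 at the transition state of the substituted carbon at nitrogen path. How far have these structures come along their paths? The transition state is early in both paths.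

Does the choice of pairing show up at the two ends of the diazo unit? The two paths are about the same in the charge on C4 and the charge on N8, all at the transition state. That leaves the alkyne carbons, which can be followed across the fork. Where C9 meets C4, the calculation has C9 with a charge of -0.11 e at the transition state of the substituted carbon at carbon path and C2 with a charge of -0.19 e. Where C2 meets C4, the computed saddle point has C2 with a charge of -0.20 e at the transition state of the substituted carbon at nitrogen path and C9 with a charge of -0.10 e.

And the two products? The reaction energy in electronic energy between the separate, relaxed molecules of the two sides at ωB97M-V/def2-TZVP//B3LYP-D3(BJ)/def2-SVP in the gas phase on the substituted carbon at carbon path, -53.6 kcal/mol, and that on the substituted carbon at nitrogen path, -52.9 kcal/mol, are about the same. How far does the answer on the barriers hang on the method? The barrier in electronic energy above the separated molecules at B3LYP-D3(BJ)/def2-SVP in the gas phase on the substituted carbon at carbon path, 9.4 kcal/mol, and that on the substituted carbon at nitrogen path, 10.1 kcal/mol, are about the same.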